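Let us start from what is on the board. In both reactions the diazo partner is `CC[C:7](C)=[N+:3]=[N-:6]`: C7 carries a methyl and an ethyl group and is double-bonded to N3, and N6 stands at the end of the chain. The alkyne partner is `COC(=O)OC[C:8]#[CH:9]` in the methoxycarbonyloxy member and `FC[C:8]#[CH:9]` in the fluoro member. C9 is the terminal alkyne carbon and carries a hydrogen. C8 carries a methylene group, and that methylene carries the group we have changed. The whole reaction, drawn for the methoxycarbonyloxy member, is `CC[C:7](C)=[N+:3]=[N-:6].COC(=O)OC[C:8]#[CH:9]>>CC[C@@:7]1(C)[N:3]=[N:6][CH:9]=[C:8]1COC(=O)OC`. Two bonds form, C7-C8 and N6-C9, and they close a ring of five atoms. C7-N3 drops to a single bond, and C8-C9, a triple bond in the alkyne, is drawn as a double bond in the ring. So the change sits on the carbon next to C8, an atom that gains a bond, and it stands on neither C9 nor the diazo partner.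

What should such a change do to the barrier? The forecaster reasoned that neither group could conjugate with the alkyne. The forecaster judged that both should withdraw electrons through the single bonds and make the alkyne a somewhat better partner for a nucleophilic diazo compound. The forecaster expected the compact fluorine to be the stronger inductive acceptor and to leave the forming C7-C8 bond freer than the methoxycarbonyloxy group would. The forecaster concluded that the two barriers should be about the same, with a slight lean toward the fluoro member.

Unless something else is named, barriers are counted from the separated molecules and given in electronic energy, in the gas phase, at ωB97M-V/def2-TZVP//B3LYP-D3(BJ)/def2-SVP. On the two barriers themselves, the blind forecast that the two barriers would come out about the same does not hold: the barrier in electronic energy above the separated molecules at ωB97M-V/def2-TZVP//B3LYP-D3(BJ)/def2-SVP in the gas phase for the methoxycarbonyloxy member, 9.3 kcal/mol, is lower than that for the fluoro member, 11.2 kcal/mol. The blind forecast of 0.6 kcal/mol for the gap between the two barriers in electronic energy above the separated molecules at ωB97M-V/def2-TZVP//B3LYP-D3(BJ)/def2-SVP in the gas phase came out 1.3 kcal/mol too small. Setting the members side by side, the barrier in electronic energy above the separated molecules at ωB97M-V/def2-TZVP//B3LYP-D3(BJ)/def2-SVP in the gas phase of the methoxycarbonyloxy member lies 1.9 kcal/mol below that of the fluoro member.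

Now we turn to the transition state of each member and take the new bonds one at a time. The changed group stands on the carbon next to C8. The bond to ask about next is C7-C8, and then N6-C9. Bond orders are Wiberg bond orders in the IAO basis and charges are IAO charges, at B3LYP-D3(BJ)/def2-SVP. How do these two bonds compare within each member? C7-C8 and N6-C9 are about equally far along at the transition state of the methoxycarbonyloxy member, and at the transition state of the fluoro member, C7-C8 and N6-C9 are about equally far along. What about the lengths of these bonds and the charges on the four atoms that gain a bond? The two members are about the same in the C7-C8 distance, the N6-C9 distance, the charge on C7, the charge on N6, the charge on C8 and the charge on C9, all at the transition state. Where on the path do these saddle points stand? The transition state is early in both members.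

The step ends in the ring, `CC[C@@]1(C)N=NC=C1COC(=O)OC` for the methoxycarbonyloxy member and `CC[C@@]1(C)N=NC=C1CF` for the fluoro member. The reaction energy in electronic energy between the separate, relaxed molecules of the two sides at ωB97M-V/def2-TZVP//B3LYP-D3(BJ)/def2-SVP in the gas phase for the methoxycarbonyloxy member, -63.5 kcal/mol, is lower than that for the fluoro member, -62.3 kcal/mol. Finally, the barrier in electronic energy above the separated molecules at B3LYP-D3(BJ)/def2-SVP in the gas phase for the methoxycarbonyloxy member, 5.6 kcal/mol, is lower than that for the fluoro member, 8.1 kcal/mol.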